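`C[C:1](C)=[S+:5][O-:3].Fc1cc(F)cc([C:4]#[CH:9])c1`

Two methyl groups sit on C1, a phenyl ring with two fluorine atoms sits on C4, and a single hydrogen sits on C9 in the step `C[C:1](C)=[S+:5][O-:3].Fc1cc(F)cc([C:4]#[CH:9])c1>>C[C:1]1(C)[S:5][O:3][CH:9]=[C:4]1c1cc(F)cc(F)c1`. As drawn, from left to right, this step is a 1,3-dipolar cycloaddition of a sulfine (a thiocarbonyl oxide) to an alkyne.

What does the sulfine bring? The molecule `C[C:1](C)=[S+:5][O-:3]` is a chain of three reacting atoms: C1 is double-bonded to S5, and S5 is bonded to O3. S5 bears a formal positive charge and O3 a formal negative charge. Apart from S5, C1 carries the two methyl groups and no hydrogen. S5 is bonded to C1 and O3 alone, and O3 is bonded to S5 alone.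

What does the alkyne bring? In `[CH:9]#[C:4]c1cc(F)cc(F)c1`, C4 and C9 are joined by a triple bond. C9 is the terminal carbon and carries the hydrogen. C4 is the inner carbon and is bonded directly to the phenyl ring. The two fluorine atoms stand on that ring at the two positions meta to the carbon that bears C4. The two positions next to that carbon carry hydrogen.

Which bonds form? Two new bonds are drawn. C1-C4 forms between the methyl-bearing carbon of the sulfine and the aryl-bearing carbon of the alkyne. O3-C9 forms between the oxygen of the sulfine and the hydrogen-bearing carbon of the alkyne. Each end of the sulfine chain thus finds one end of the triple bond.

Which bonds change their drawn order? C1-S5 drops to a single bond. C4-C9 drops to a double bond. S5-O3 is drawn as a single line on both sides of the arrow, and the formal charges on S5 and O3 are gone from the drawing of the product.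

What do the reacting atoms make? At the saddle point the reacting atoms C1, C4, C9, O3 and S5 form a ring of five atoms.

What stands at the end? In the product `C[C:1]1(C)[S:5][O:3][CH:9]=[C:4]1c1cc(F)cc(F)c1`, C1 is bonded to S5, S5 to O3, O3 to C9, C9 to C4 and C4 to C1, and this chain is closed. C1 still carries the two methyl groups, C4 the difluorinated phenyl ring and C9 its hydrogen.

How far a bond has come means the share that it has made of its change in Wiberg bond order between the path's two ends; energies are electronic, at B3LYP-D3(BJ)/def2-SVP, in the gas phase, counted from the complex of the two partners. The step has a barrier of 20.3 kcal/mol and a reaction energy of -48.6 kcal/mol. The saddle point in numbers: C1-C4 2.51 Å (bond order 0.23) and O3-C9 1.87 Å (bond order 0.45). 32%: so far, on the mean, the two forming bonds have come at the saddle point; over 405 steps of the class, computed alike, the median is 30%, and the middle eight tenths run from 28% to 31%: this step lies at the upper edge of that span, within a point of its end. These steps split at their median reaction energy, -57.5 kcal/mol: the more downhill half has its saddle points at a median of 29%, the other half at 30%: within a point of each other: in this class the two halves do not part; this step is of the less downhill half. Its class beside two others computed alike, in the order of their median reaction energies; each gives that median and the median of how far the bonds have come at the saddle points: this step's class, 405 steps: -57.5 kcal/mol, 30%; a transfer of two hydrogens from an amine borane to a carbonyl group, 97 steps: -15.3 kcal/mol, 38%; a cheletropic loss of sulfur dioxide from a 3-sulfolene to a diene, 408 steps: +1.1 kcal/mol, 54%. A next step of this step's class has 2 points to allow for around the class's median: eight of ten or more of its steps keep within that. A basis as small as def2-SVP describes oxidised sulfur poorly. With the geometries unchanged, a better level, ωB97M-V/def2-TZVP, gives this step a barrier of 29.0 kcal/mol and a reaction energy of -39.6 kcal/mol. At ωB97M-V/def2-TZVP the median reaction energy for this step's class would be about -50 kcal/mol in place of -57.5 kcal/mol. At ωB97M-V/def2-TZVP the median reaction energy for the cheletropic loss of sulfur dioxide from a 3-sulfolene to a diene would be about +14 kcal/mol in place of +1.1 kcal/mol.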